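`C[C:6]#[N+:1][CH2-:2].CCOC(=O)[CH:8]=[C:9](C)C`

The question is this: when the group on C8 is varied across six alkenes that all meet the same partner, which computed quantity goes along with the barrier?

The answer starts at the drawn structures. In `C[C:6]#[N+:1][CH2-:2]` the terminal carbon C2 is a methylene end with a formal negative charge. It is bonded to N1, which has a formal positive charge, and N1 is triply bonded to C6, which bears a methyl group. In the alkene `CCOC(=O)[CH:8]=[C:9](C)C` two methyl groups sit on C9, while C8 bears one hydrogen and the group that varies, here ethoxycarbonyl. The whole change, drawn for this member, is `C[C:6]#[N+:1][CH2-:2].CCOC(=O)[CH:8]=[C:9](C)C>>CCOC(=O)[C@@H:8]1[C:6](C)=[N:1][CH2:2][C:9]1(C)C`. Two bonds form, C2-C9 and C6-C8, and C8-C9 drops to a single bond. The product `CCOC(=O)[C@@H:8]1[C:6](C)=[N:1][CH2:2][C:9]1(C)C` holds a five-membered ring with a carbon-nitrogen double bond in it. Every member ends with such a ring. The varying group sits directly on a reacting atom, with the two methyl groups on its neighbour C9.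

The six alkenes are the ethoxycarbonyl member `CCOC(=O)[CH:8]=[C:9](C)C`, the nitro member `C[C:9](C)=[CH:8][N+](=O)[O-]`, the trifluoromethyl member `C[C:9](C)=[CH:8]C(F)(F)F`, the cyclopropyl member `C[C:9](C)=[CH:8]C1CC1`, the trifluoroacetyl member `C[C:9](C)=[CH:8]C(=O)C(F)(F)F` and the 1,3-dioxolan-2-yl member `C[C:9](C)=[CH:8]C1OCCO1`. They fall into three groups by the atom bonded to C8. In the ethoxycarbonyl and trifluoroacetyl members that atom is a carbonyl carbon, joined to an oxygen in the one and to a carbon with three fluorines in the other. In the nitro member it is a nitrogen with two oxygens. In the remaining three members it is a saturated carbon: it bears three fluorines in the trifluoromethyl member, belongs to a three-membered ring in the cyclopropyl member, and stands between the two oxygens of a five-membered ring in the 1,3-dioxolan-2-yl member.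

From these structures alone the forecaster reasoned that the barrier would depend mainly on how well each alkene would accept electron density. The forecaster expected that the nitro group would give the lowest barrier as the strongest acceptor of the six. The trifluoroacetyl group should come second, with three fluorines that would make its carbonyl hungrier than an ester carbonyl. The ethoxycarbonyl group should come third, with an alkoxy oxygen that would feed electron density back into the carbonyl. The forecaster thought that the trifluoromethyl group would help less, with an inductive pull and no conjugation. The 1,3-dioxolan-2-yl group should come next as nearly a spectator, with a mild inductive pull from its two oxygens. The forecaster expected that the cyclopropyl group would give the highest barrier, and it reasoned that the bent bonds would conjugate with the alkene as a donor and raise its empty orbital.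

Now the computed barriers. Here the level is ωB97M-V/def2-TZVP//B3LYP-D3(BJ)/def2-SVP in the gas phase, energies are told in electronic energy and a barrier is measured from the separated molecules, save where something else is named. The blind forecast that the barriers would rise in the order the nitro member, the trifluoroacetyl member, the ethoxycarbonyl member, the trifluoromethyl member, the 1,3-dioxolan-2-yl member and the cyclopropyl member does not hold: in rising order of the barrier in electronic energy above the separated molecules at ωB97M-V/def2-TZVP//B3LYP-D3(BJ)/def2-SVP in the gas phase: the trifluoroacetyl member, -0.6 kcal/mol; the nitro member, 2.3 kcal/mol; the ethoxycarbonyl member, 4.7 kcal/mol, and the trifluoromethyl member, 4.9 kcal/mol, about the same; the 1,3-dioxolan-2-yl member, 7.1 kcal/mol; the cyclopropyl member, 10.6 kcal/mol. That spread amounts to a range of 11.2 kcal/mol between the lowest and the highest value of the barrier in electronic energy above the separated molecules at ωB97M-V/def2-TZVP//B3LYP-D3(BJ)/def2-SVP in the gas phase in the series.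

The answer now takes one quantity at a time, beginning with the energy of the whole reaction. In rising order of the reaction energy in electronic energy between the separate, relaxed molecules of the two sides at ωB97M-V/def2-TZVP//B3LYP-D3(BJ)/def2-SVP in the gas phase: the 1,3-dioxolan-2-yl member, -78.9 kcal/mol; the nitro member, -77.4 kcal/mol, and the trifluoromethyl member, -77.4 kcal/mol, and the cyclopropyl member, -76.8 kcal/mol, about the same; the ethoxycarbonyl member, -74.8 kcal/mol; the trifluoroacetyl member, -72.9 kcal/mol.

Does the reaction energy go along with the barrier here?

Among the six members, in nine of the eleven pairs that differ in both, the lower barrier in electronic energy above the separated molecules at ωB97M-V/def2-TZVP//B3LYP-D3(BJ)/def2-SVP in the gas phase goes with the higher reaction energy between the separate, relaxed molecules of the two sides, in the other two with the lower; in three further pairs the barrier differs though the reaction energy does not.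

The distance C6-C8 at the transition state comes next. In rising order of the length of C6-C8 at the transition state: the 1,3-dioxolan-2-yl member, 2.40 Å, and the cyclopropyl member, 2.41 Å, about the same; the trifluoromethyl member, 2.45 Å; the ethoxycarbonyl member, 2.50 Å; the nitro member, 2.54 Å; the trifluoroacetyl member, 2.64 Å.

Does this distance go along with the barrier?

Among the six members, in every pair that differs in both, the lower barrier in electronic energy above the separated molecules at ωB97M-V/def2-TZVP//B3LYP-D3(BJ)/def2-SVP in the gas phase goes with the longer C6-C8 distance at the transition state; in one further pair the barrier differs though that distance does not.

Charges and bond orders enter here: the bond orders are of Wiberg's kind, in the IAO basis and the charges are IAO charges, at B3LYP-D3(BJ)/def2-SVP. In rising order of the charge on C8 at the transition state: the trifluoroacetyl member, -0.25 e, and the trifluoromethyl member, -0.25 e, and the ethoxycarbonyl member, -0.24 e, about the same; the 1,3-dioxolan-2-yl member, -0.19 e; the cyclopropyl member, -0.16 e, and the nitro member, -0.16 e, about the same.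

Does the charge on C8 go along with the barrier?

Among the six members, in eight of the eleven pairs that differ in both, the lower barrier in electronic energy above the separated molecules at ωB97M-V/def2-TZVP//B3LYP-D3(BJ)/def2-SVP in the gas phase goes with the more negative charge on C8 at the transition state, in the other three with the less negative: the two do not go one way together; in three further pairs the barrier differs though that charge does not.

The remaining reacting carbons can be read for two of the members. The calculation assigns C6 with a charge of 0.11 e at the transition state of the trifluoroacetyl member, C2 with a charge of -0.25 e and C9 with a charge of 0.08 e. The optimised structure of the other has C6 with a charge of 0.06 e at the transition state of the cyclopropyl member, C2 with a charge of -0.26 e and C9 with a charge of -0.01 e.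

How evenly the two forming bonds change is the last quantity. In rising order of the synchronicity at the transition state: the trifluoroacetyl member, 0.56; the nitro member, 0.66; the ethoxycarbonyl member, 0.79; the trifluoromethyl member, 0.92; the 1,3-dioxolan-2-yl member, 0.99, and the cyclopropyl member, 1.00, about the same. Position along the path can be stated for the whole group: the transition state is early in all six members. In numbers, on average the two forming bonds stand at 20% of their change in bond order at the transition state of the trifluoroacetyl member, and on average the two forming bonds stand at 24% of their change in bond order at the transition state of the cyclopropyl member. Bond by bond, C2-C9 is further along than C6-C8 at the transition state of the trifluoroacetyl member, and at the transition state of the cyclopropyl member, C2-C9 and C6-C8 are about equally far along.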